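Notes to self on one step, so I can rerun it in my head later. The drawing: `CC(C)[S@@:4](=[O:1])[S:2][CH2:7]c1ccc(Br)cc1>>CC(C)[S:4][OH:1].Brc1ccc([CH:7]=[S:2])cc1`.

On seeing the structures the forecaster thought of a single concerted move, with O1 reaching over to take H7 off C7.

The step drawn here, read from left to right, is a syn elimination of a thiosulfinate over five centres, giving a thiocarbonyl compound and a sulfenic acid.

Let me read the left side. The reactant is `CC(C)[S@@:4](=[O:1])[S:2][CH2:7]c1ccc(Br)cc1`. Its S4 carries the isopropyl group, the doubly bonded O1 and S2. S2 is joined to C7, a benzylic carbon with H7 and the para-bromophenyl ring on it. On the right stand `CC(C)[S:4][OH:1]` and `[S:2]=[CH:7]c1ccc(Br)cc1`. The sulfenic acid keeps the isopropyl group, S4 and O1, and now has the former H7 on O1. The thiocarbonyl compound has C7 doubly bonded to S2. Reading across, H7-O1 forms, H7-C7 breaks and S2-S4 breaks. C7-S2 rises to a double bond and S4-O1 drops to a single bond. Walking round O1, S4, S2, C7 and H7 gives the ring of five atoms that the reacting atoms form.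

The forecaster reasoned that the S2-S4 bond would be weak and that stretching it would cost little. It reasoned that the para-bromophenyl ring should help the growing carbon-sulfur double bond by conjugation. The forecaster argued that the hydrogen transfer between carbon and oxygen would be geometrically awkward inside a ring of five. The expected barrier should come out of the balance between those easy and awkward features. The hydrogen should sit roughly midway between C7 and O1 at the saddle point. S2-S4 should be clearly stretched there, and the new double bond should be only partly formed. The forecaster concluded that breaking and forming would be about equally done, and it concluded that the transition state would be central.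

Now the calculation, one question at a time. Energies are given in free energy (harmonic, 1 atm) at ωB97M-V/def2-TZVP//B3LYP-D3(BJ)/def2-SVP in the gas phase and a barrier is counted from the minimum at the reactant end of the path, unless something else is named.

How high is the climb? The calculation gives a 21.6 kcal/mol barrier in free energy (harmonic, 1 atm) above the minimum at the reactant end of the path at ωB97M-V/def2-TZVP//B3LYP-D3(BJ)/def2-SVP in the gas phase. The blind forecast of 28.0 kcal/mol for the barrier in free energy (harmonic, 1 atm) above the minimum at the reactant end of the path at ωB97M-V/def2-TZVP//B3LYP-D3(BJ)/def2-SVP in the gas phase was 6.4 kcal/mol too high. For the step from end to end, the computed figure is a 12.5 kcal/mol reaction energy in free energy (harmonic, 1 atm) between the minima at the two ends of the path at ωB97M-V/def2-TZVP//B3LYP-D3(BJ)/def2-SVP in the gas phase.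

Charges are IAO charges and bond orders are Wiberg bond orders in the IAO basis, at B3LYP-D3(BJ)/def2-SVP. What does the path look like? In the calculation, the path runs in one stage.

Where does the carbon end stand at the top of the climb? The computed bond starts with H7-C7 at 1.10 Å at the reactant end of the path and arrives at H7-C7 at 1.37 Å at the transition state. The forecast of 1.38 Å for H7-C7 was 0.01 Å too long, which counts as a hit. The sulfur end comes next, and the optimised structures have S2-S4 at 2.24 Å at the reactant end of the path and S2-S4 at 2.55 Å at the transition state. The forecast of 2.55 Å for S2-S4 was exactly right, which counts as a hit. For the bond being made, the saddle point has H7-O1 at 1.23 Å, and the path ends with H7-O1 at 0.98 Å at the product end of the path.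

Next, where the charge goes around the ring. On S4 the computed values run from 0.92 e on S4 at the reactant end of the path to 0.68 e on S4 at the transition state. The oxygen goes from -0.80 e on O1 at the reactant end of the path to -0.65 e on O1 at the transition state. The migrating hydrogen goes from 0.17 e on H7 at the reactant end of the path to 0.25 e on H7 at the transition state. The carbon goes from -0.32 e on C7 at the reactant end of the path to -0.37 e on C7 at the transition state, and the sulfur it stays bonded to goes from -0.11 e on S2 at the reactant end of the path to -0.05 e on S2 at the transition state.

Bond orders at the saddle point are the next thing to write down. The structure there has H7-O1 with a bond order of 0.45, H7-C7 with a bond order of 0.43 and S2-S4 with a bond order of 0.45. The bond order of H7-C7 at the transition state, 0.43, and that of S2-S4, 0.45, are about the same. The two bonds between heavy atoms that survive the step carry C7-S2 with a bond order of 1.30 at the transition state and S4-O1 with a bond order of 1.11.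

How far has each bond come? H7-O1 stands at 53% of its change in bond order, and H7-C7 stands at 55% of its change in bond order. Along the path H7-C7 and H7-O1 change together, and H7-C7 and H7-O1 are about equally far along at the transition state. S2-S4 stands at 46% of its change in bond order at the transition state. On average the three forming and breaking bonds stand at 51% of their change in bond order, with a synchronicity of 0.95 at the transition state. The blind forecast that the transition state would be central holds: the saddle point is central.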